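`C/[N+:7]([CH2-:3])=[CH:1]/C.CC[C:6]#[C:9]C`

Nothing here is taken on trust, so start with the drawing. C1 carries a methyl group and one hydrogen, and a double bond joins it to N7, which holds the formal positive charge. N7 also carries a methyl group and is bonded to C3, a methylene end with the formal negative charge. In the other partner a triple bond joins C6 and C9; C6 carries an ethyl group and C9 a methyl group, and neither bears a hydrogen. The step as drawn is `C/[N+:7]([CH2-:3])=[CH:1]/C.CC[C:6]#[C:9]C>>CC[C:6]1=[C:9](C)[C@@H:1](C)[N:7](C)[CH2:3]1`. The step drawn here, read from left to right, is a 1,3-dipolar cycloaddition of an azomethine ylide to an alkyne.

Which end meets which? The labels settle that: C1-C9 forms and C3-C6 forms, so the carbon with the methyl group on the triple bond joins C1, and the carbon with the ethyl group joins the methylene end. Two bonds form, and the drawn product has a ring of five atoms: C1, C9, C6, C3 and N7. C1-N7 drops to a single bond, and C9-C6 drops to a double bond. C1 is drawn as a stereocentre in the product.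

All of that is drawing. Numbers need their terms stated: unless the sentence names something else, read every energy as electronic energy at B3LYP-D3(BJ)/def2-SVP in the gas phase and every barrier as measured from the complex of the two partners. Likewise, by bond order is meant the Wiberg bond order in the IAO basis.

How far apart do C1 and C9 stand, and C3 and C6, on the way up? At 26% of the stretch of the path in which the bonds change, the electronic energy at B3LYP-D3(BJ)/def2-SVP in the gas phase is 7.5 kcal/mol above the complex of the two partners, with C1-C9 at 2.54 Å (bond order 0.17), C3-C6 at 2.51 Å (0.19). Where does the transition state lie? The transition state lies at 31% of the stretch of the path in which the bonds change. How high is it? The calculation finds a barrier of 7.8 kcal/mol at B3LYP-D3(BJ)/def2-SVP in the gas phase, in electronic energy, above the complex of the two partners. Beside it stands a barrier of 9.2 kcal/mol at ωB97M-V/def2-TZVP//B3LYP-D3(BJ)/def2-SVP in the gas phase, in electronic energy, above the complex of the two partners.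

Is either of C1-C9 and C3-C6 ahead of the other at that saddle point? At the transition state, C3-C6 and C1-C9 are about equally far along. And how much of the change in bond order is done there? The two forming bonds have made 22% of their change in bond order at the transition state, on average: by that measure (under 40% early, over 60% late) it is early; where it lies on the way, in per cent of the stretch, is another measure. One saddle point settles little for a sceptic, so ask it of the whole path: do C1-C9 and C3-C6 change together, or one after the other? Along the path C3-C6 and C1-C9 change together.

What lengths do C1-C9 and C3-C6 reach at the far side of the stretch? At 98% of the stretch of the path in which the bonds change, the electronic energy at B3LYP-D3(BJ)/def2-SVP in the gas phase is 53.8 kcal/mol below the complex of the two partners, with C1-C9 at 1.62 Å (bond order 0.93), C3-C6 at 1.61 Å (0.95). From the point at 98% of that stretch the energy has 19.0 kcal/mol yet to fall to the minimum at the product end of the path. For the step as a whole there is a -72.8 kcal/mol reaction energy at B3LYP-D3(BJ)/def2-SVP in the gas phase, in electronic energy, between the minima at the two ends of the path.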